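Let us start with what the drawing tells us. In `CO[C:3]1=[CH:4][CH:5]=[CH:7]C1` the four carbons C3, C4, C5 and C7 sit in a five-membered ring that is closed by one methylene group, and C3 carries a methoxy group while C7 carries only hydrogen. In `N#C[C:1]#[C:2]C#N` the triple bond C1-C2 has a cyano group on each end. The bonds C3-C1 and C7-C2 form, C3-C4 and C5-C7 drop to single bonds, C4-C5 rises to a double bond, and C1-C2 drops to a double bond. What comes out is the bicycle `CO[C@@]12C=C[C@@H](C1)C(C#N)=C2C#N`, with the methoxy group on a bridgehead. At the saddle point the reacting atoms make a ring of six.

What would one say about the energies with the structures alone? The forecaster reasoned that the ring fixes the four-carbon unit in the shape needed for closure, so that nothing should have to be paid for getting there. It thought that the two cyano groups would pull density from the triple bond and make it a willing acceptor. The methoxy group was expected to push the other way, and the forecaster concluded that such a pairing should give a low barrier. For the reaction energy, the forecaster argued that trading two pi bonds for two sigma bonds should release a good deal. It reasoned that the tight bicyclic cage and the methoxy group's lost conjugation would take some of that back.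

Now we need a convention before we write any number on the board: the level is ωB97M-V/def2-TZVP//B3LYP-D3(BJ)/def2-SVP in the gas phase and the energies are given in electronic energy, unless something else is named; a barrier is counted from the separated molecules. For this saddle point we then write a barrier of 7.2 kcal/mol in electronic energy above the separated molecules at ωB97M-V/def2-TZVP//B3LYP-D3(BJ)/def2-SVP in the gas phase. On the height of that climb, the blind forecast of 9.0 kcal/mol for the barrier in electronic energy above the separated molecules at ωB97M-V/def2-TZVP//B3LYP-D3(BJ)/def2-SVP in the gas phase was 1.8 kcal/mol too high, which counts as a hit. The other side of the profile shows a reaction energy of -41.7 kcal/mol in electronic energy between the separate, relaxed molecules of the two sides at ωB97M-V/def2-TZVP//B3LYP-D3(BJ)/def2-SVP in the gas phase. The blind forecast of -32.0 kcal/mol for the reaction energy in electronic energy between the separate, relaxed molecules of the two sides at ωB97M-V/def2-TZVP//B3LYP-D3(BJ)/def2-SVP in the gas phase was 9.7 kcal/mol too high.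

That is one way of quoting the barrier, and we can walk through the kinds of energy. Zero-point energy is the vibrational energy that a molecule keeps even in its lowest state. With it included we have a barrier of 8.4 kcal/mol in electronic energy with zero-point energy above the separated molecules at ωB97M-V/def2-TZVP//B3LYP-D3(BJ)/def2-SVP in the gas phase. The thermal step gives a barrier of 7.8 kcal/mol in enthalpy above the separated molecules at ωB97M-V/def2-TZVP//B3LYP-D3(BJ)/def2-SVP in the gas phase. Next on the board is a barrier of 19.2 kcal/mol in free energy (harmonic, 1 atm) above the separated molecules at ωB97M-V/def2-TZVP//B3LYP-D3(BJ)/def2-SVP in the gas phase. Treating the low modes differently, we get a barrier of 19.9 kcal/mol in free energy (low modes after Grimme, 1 atm) above the separated molecules at ωB97M-V/def2-TZVP//B3LYP-D3(BJ)/def2-SVP in the gas phase. Changing the standard state leaves us with a barrier of 17.3 kcal/mol in free energy (harmonic, 1 M) above the separated molecules at ωB97M-V/def2-TZVP//B3LYP-D3(BJ)/def2-SVP in the gas phase.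

Finally we keep the geometries and change the level: with the saddle point and the minima on both sides kept as optimised at B3LYP-D3(BJ)/def2-SVP, the barrier in electronic energy above the separated molecules in the gas phase comes to 2.2 kcal/mol at B3LYP-D3(BJ)/def2-SVP, 0.6 kcal/mol at B3LYP-D3(BJ)/6-31G(d), 4.5 kcal/mol at B3LYP-D3(BJ)/def2-TZVP, 8.2 kcal/mol at ωB97X-D/def2-TZVP and 7.2 kcal/mol at ωB97M-V/def2-TZVP.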